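The bonds to be made and broken can be read from the labels in `COC(=O)[C@@H:8]([CH3:9])[S@:7](C)=[O:4]>>COC(=O)[CH:8]=[CH2:9].C[S:7][OH:4]`. As drawn, from left to right, this step is a sulfoxide syn elimination. H9-O4 forms. H9-C9 breaks. C8-S7 breaks. C9-C8 rises to a double bond. That is one bond made, two bonds broken and one carbon-carbon bond changed in order, all in a single neutral molecule that ends up as two neutral molecules.

The starting material, `COC(=O)[C@@H:8]([CH3:9])[S@:7](C)=[O:4]`, is a methyl ester with a sulfoxide on the carbon next to the carbonyl. That carbon is C8. It bears four different things: the ester carbonyl carbon, one hydrogen, the methyl carbon C9 and the sulfur S7, and the drawing fixes its configuration. C9 is a plain methyl group, and H9 is one of its three hydrogens. S7 is also drawn with a fixed configuration. It bears C8, a methyl group of its own and O4, which is joined to S7 by a drawn double bond and has no hydrogen. In the reactant, H9 and O4 are unconnected: C9, C8 and S7 stand between them along the chain.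

The methoxy group, the carbonyl, the hydrogen on C8 and the methyl group on S7 are bystanders, with no bond to them on the list of changes.

What is new on the right is a carbon-carbon double bond in methyl acrylate, `[CH2:9]=[CH:8]C(=O)OC`, with C9 now a terminal methylene end, and a hydroxyl on sulfur in methanesulfenic acid, `C[S:7][OH:4]`, where O4 bears the former H9 and is drawn singly bonded to S7. Both barriers count from the reactant at its lowest located minimum, at B3LYP-D3(BJ)/def2-SVP in the gas phase, with geometries and harmonic frequencies of that level; in this class one molecule passes through the saddle point. Vibrations keep half a quantum each even at absolute zero: the zero-point energy; its change on the way to the saddle point goes into the barrier. This reaction's barrier: 18.6 kcal/mol in electronic energy, 15.0 kcal/mol with zero-point energy; the correction is -3.6 kcal/mol. Four in five of 66 counted reactions of the class show a correction from -4.3 kcal/mol to -3.6 kcal/mol, median -4.0 kcal/mol. A margin of 0.4 kcal/mol around the electronic barrier less 4.0 kcal/mol took in at least four in five of these reactions: keep it for a further reaction. What the median correction gives here, 14.6 kcal/mol, misses the computed 15.0 kcal/mol by 0.4 kcal/mol: inside the margin. This step's electronic barrier is better taken from ωB97M-V/def2-TZVP, which on the same geometries gives 32.5 kcal/mol.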